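How high is the barrier of this step? The answer begins with the drawing.

`C[S@@+]([O-])c1[nH]c2ccc(C(F)(F)F)cc2c(=O)c1[C:6](C)=[O:5].[RuH:4]<-1<-2<-3<-4<-56(<-[NH:1](C)CC[O]6)<-[cH]6[cH]1[cH]2[cH]5[cH]4[cH]63>>C[S@@+]([O-])c1[nH]c2ccc(C(F)(F)F)cc2c(=O)c1[C@@H:6](C)[OH:5].[Ru:4]1<-2<-3<-4<-5<-6([O]CC[N:1]1C)<-[cH]1[cH]2[cH]3[cH]4[cH]6[cH]51`

The step is the reduction of a carbonyl group by a ruthenium hydride and the amine bound beside it. An arrow in the drawing marks a ligand atom that lends electrons to the metal, and arrows from neighbouring carbons stand for one side-on hold. The neural network potential OrbMol v2 yielded the energies and geometries. In the starting complex Ru4 bears benzene and an amino alkoxide. The hydride H4 sits on Ru4, and the proton H1 sits on the amine nitrogen N1, itself bonded to Ru4. The carbonyl C6-O5 belongs to an acetyl group on a ring that also bears a sulfoxide and a ring carbonyl on the carbons beside it, while a fused benzene ring carries the trifluoromethyl group. In the drawing C6-H4 and O5-H1 form, and Ru4-H4 and N1-H1 break. At the start and at the end the two drawn molecules form a single complex.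

The forecaster was given the structures, the type of step, the method and a remark on the start, and no number. The forecaster judged the metal hydride strongly electron-rich, with the benzene ring and the alkoxide both pushing density onto Ru4, and it expected H4 to leave readily. It reasoned that coordination acidified H1, which should then contact O5 in the starting complex, holding the carbonyl in position and polarising it in advance. It also judged the ketone a good acceptor, as the ring carbonyl, the trifluoromethyl group and the sulfoxide drained electrons from the ring attached to C6. It reasoned that crowding beside the acetyl group might twist it away from the ring at little cost, perhaps even making C6 more electrophilic, and it expected the aromatic ring on C6 to add an attractive contact with the benzene ligand at the saddle. It noted that the climb began from the held minimum, which gave up part of that attraction, yet it still judged the hydride step easy and settled on a low electronic barrier. Reading a favourable driving force, the forecaster expected an early to mid saddle, with the hydride running ahead of the proton in one asynchronous concerted step. It reasoned that H4 should stay near the metal and well away from its final distance to C6.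

The calculation then takes over. OrbMol v2 aims to copy ωB97M-V/def2-TZVPD; a small network taught at this level on similar steps corrected the electronic energies. Zero-point energy is left out of the electronic energies, and a hydrogen moves in this step. Values are gas-phase electronic energy, counted from the starting minimum. The computation finds a climb of 11.6 kcal/mol to the saddle point. Just one starting arrangement and conformer of the partners was followed. For the barrier the forecast was 6.0 kcal/mol, 5.6 kcal/mol too low. The end minus the start comes to 0.5 kcal/mol, and the two count as level.

The geometry comes next. The saddle point belongs to the move of the hydride, with the proton still on nitrogen. C6-H4 is 1.45 Å at the top of the barrier. On C6-H4 in the transition structure the forecaster said 1.60 Å, which is 0.15 Å too long. Ru4-H4 comes to 1.73 Å at the top of the barrier. On Ru4-H4 at the saddle point the forecaster said 1.71 Å, which is 0.02 Å too short. N1-H1 is 1.03 Å at the top of the barrier, and O5-H1 stands at 1.76 Å at the top of the barrier. Ru4-N1 measures 2.15 Å at the top of the barrier, and at the top of the barrier O5-C6 measures 1.28 Å. The angle Ru4-H4-C6 measures 154° at the top of the barrier, and the angle N1-H1-O5 is 160° at the top of the barrier. The aromatic ring on C6 faces the ring ligand of Ru4, and the opposite arrangement was not computed. No bond lengths are given for the start and the end, as too few were checked. The path runs through to the alcohol, and it is less sure that no ion pair, with the hydride alone moved, lies on the way behind a saddle point of its own.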